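How does this step run, and what does it cost: `FC(F)(F)/[CH:4]=[CH:6]/[CH:8]=[CH2:1].O=[N+]([O-])/[CH:7]=[CH:2]/C(F)(F)F>>O=[N+]([O-])[C@@H:7]1[CH2:1][CH:8]=[CH:6][C@@H:4](C(F)(F)F)[C@H:2]1C(F)(F)F`?

Begin with the groups on the reacting atoms. Partner A is `[CH2:1]=[CH:8]/[CH:6]=[CH:4]/C(F)(F)F`, which bears C1, C4, C6 and C8, and partner B is `O=[N+]([O-])/[CH:7]=[CH:2]/C(F)(F)F`, which bears C2 and C7. In partner A the four carbons run C4, C6, C8, C1, with C6-C4 and C1-C8 drawn double and C8-C6 drawn single. C4 carries a trifluoromethyl group, and C1 is a bare methylene end. In partner B, C7 and C2 share the double bond. C7 carries the nitro group and C2 carries a trifluoromethyl group.

As drawn, from left to right, this step is a Diels-Alder reaction.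

Two bonds form, C1-C7 and C4-C2, and a ring of six atoms closes. C8-C6 rises to a double bond. C1-C8 drops to a single bond, C6-C4 drops to a single bond, and C7-C2 drops to a single bond. The calculation follows the exo path.

The forecaster reasoned that both partners were poor in electrons. It reasoned that the nitro group made partner B a good acceptor, but the trifluoromethyl group should make partner A a weak donor. The orbital match would then be poor, and that should push the barrier up. The forecaster thought C2 the most electrophilic site and C1 the most nucleophilic one, and it reasoned that the pairing of C1 with C7 would add to the barrier. An entropic penalty for bringing two molecules together was expected on top. The forecaster reasoned that the two trifluoromethyl-bearing carbons C4 and C2 would repel each other, so C4-C2 should lag. It reasoned that the nitro group would stabilise the partial radical or anionic character at C7, so C1-C7 should be the shorter and further developed bond, but this runs the usual rule backwards, since such stabilisation favours earlier bonding at C2.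

Now for the saddle point, which the calculation locates with a single imaginary frequency of 418i cm-1. The optimised structure has C1-C7 at 2.33 Å and C4-C2 at 2.20 Å at the transition state. The forecast of 2.15 Å for C1-C7 turned out 0.18 Å too short. The forecast of 2.55 Å for C4-C2 turned out 0.35 Å too long.

The charges are IAO charges and the bond orders are of Wiberg's kind, in the IAO basis, at B3LYP-D3(BJ)/def2-SVP. In those terms the two new bonds stand at a C1-C7 bond order of 0.30 at the transition state and a C4-C2 bond order of 0.36. On average the two forming bonds stand at 34% of their change in bond order. The saddle point is early, and the path has a single stage. As for the relative progress of the two new bonds, the blind forecast that C1-C7 would be further along than C4-C2 at the transition state has the numbers leaning against it: they put C4-C2 ahead, though not by enough on every measure for a firm call.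

Which partner gives electrons? Partner A has given up 0.15 e of charge at the transition state, and partner B has taken up 0.15 e of charge at the transition state.

How high is the climb? Turning to the energies, unless something else is named, barriers are counted from the separated molecules and given in free energy (harmonic, 1 M), in the gas phase, at M06-2X/def2-TZVP//B3LYP-D3(BJ)/def2-SVP. The calculation gives a barrier of 29.0 kcal/mol above the separated molecules, in free energy (harmonic, 1 M) at M06-2X/def2-TZVP//B3LYP-D3(BJ)/def2-SVP in the gas phase. On the height of the climb, the blind forecast of 31.0 kcal/mol for the barrier in free energy (harmonic, 1 M) above the separated molecules at M06-2X/def2-TZVP//B3LYP-D3(BJ)/def2-SVP in the gas phase turned out 2.0 kcal/mol too high, which counts as a hit.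

What does it cost to bend each partner into shape? The 17.9 kcal/mol of electronic energy to distort partner A, the 12.1 kcal/mol of electronic energy to distort partner B and the electronic interaction energy of -23.6 kcal/mol between them add up to the barrier of 6.4 kcal/mol in electronic energy above the separated molecules at B3LYP-D3(BJ)/def2-SVP in the gas phase.

Where does the step end? The step closes with a -28.2 kcal/mol reaction energy between the separate, relaxed molecules of the two sides, in free energy (harmonic, 1 M) at M06-2X/def2-TZVP//B3LYP-D3(BJ)/def2-SVP in the gas phase.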